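In `c1ccc([C:4]#[N+:9][S-:3])cc1.C[C:6]#[C:5]C1OCCO1>>C[c:6]1[s:3][n:9][c:4](-c2ccccc2)[c:5]1C1OCCO1` I have to make two bonds, C4-C5 and S3-C6. Nothing is drawn as breaking. C4-N9 and C5-C6 are triple bonds on the left and ring bonds on the right. C4 carries the phenyl ring. N9 links C4 to S3. C5 carries the ring with two oxygens, and C6 carries the methyl group. The product ring holds S3, N9, C4, C5 and C6. As drawn, from left to right, this step is a 1,3-dipolar cycloaddition of a nitrile sulfide to an alkyne.

I fix the structures now. The saddle point and the minima on both sides were optimised at B3LYP-D3(BJ)/def2-SVP. Every other level is a single point on those structures. Here the level is B3LYP-D3(BJ)/def2-SVP in the gas phase, energies are told in electronic energy and a barrier is measured from the separated molecules, save where something else is named. What does each other level do to the barrier? How high is the barrier at each level? And what is the reaction energy at each level?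

I settle the shifts first, one functional at a time, and within a functional one basis set at a time. To begin, set against B3LYP-D3(BJ)/def2-SVP, B3LYP/def2-SVP//B3LYP-D3(BJ)/def2-SVP raises the barrier, counted from the separated molecules, by 10.3 kcal/mol; both barriers are in electronic energy in the gas phase. Next in line, set against B3LYP-D3(BJ)/def2-SVP, ωB97X-D/def2-SVP//B3LYP-D3(BJ)/def2-SVP raises the barrier, counted from the separated molecules, by 4.0 kcal/mol; both barriers are in electronic energy in the gas phase. Now I keep that functional and change the basis set: set against B3LYP-D3(BJ)/def2-SVP, ωB97X-D/def2-TZVP//B3LYP-D3(BJ)/def2-SVP raises the barrier, counted from the separated molecules, by 7.3 kcal/mol; both barriers are in electronic energy in the gas phase. I turn to another functional, and set against B3LYP-D3(BJ)/def2-SVP, M06-2X/def2-TZVP//B3LYP-D3(BJ)/def2-SVP raises the barrier, counted from the separated molecules, by 7.0 kcal/mol; both barriers are in electronic energy in the gas phase. One functional remains, and set against B3LYP-D3(BJ)/def2-SVP, ωB97M-V/def2-TZVP//B3LYP-D3(BJ)/def2-SVP raises the barrier, counted from the separated molecules, by 4.5 kcal/mol; both barriers are in electronic energy in the gas phase.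

Now the barriers themselves, in the same order. The level of the optimisation gives a barrier of 6.5 kcal/mol above the separated molecules, in electronic energy at B3LYP-D3(BJ)/def2-SVP in the gas phase. I write down a barrier of 16.8 kcal/mol above the separated molecules, in electronic energy at B3LYP/def2-SVP//B3LYP-D3(BJ)/def2-SVP in the gas phase. The next entry is a barrier of 10.5 kcal/mol above the separated molecules, in electronic energy at ωB97X-D/def2-SVP//B3LYP-D3(BJ)/def2-SVP in the gas phase. Beside it I put a barrier of 13.8 kcal/mol above the separated molecules, in electronic energy at ωB97X-D/def2-TZVP//B3LYP-D3(BJ)/def2-SVP in the gas phase. Then I note a barrier of 13.5 kcal/mol above the separated molecules, in electronic energy at M06-2X/def2-TZVP//B3LYP-D3(BJ)/def2-SVP in the gas phase. I close the list with a barrier of 11.0 kcal/mol above the separated molecules, in electronic energy at ωB97M-V/def2-TZVP//B3LYP-D3(BJ)/def2-SVP in the gas phase.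

That leaves the reaction energies, and I keep the order. The level of the optimisation gives a reaction energy of -80.3 kcal/mol between the separate, relaxed molecules of the two sides, in electronic energy at B3LYP-D3(BJ)/def2-SVP in the gas phase. I write down a reaction energy of -69.3 kcal/mol between the separate, relaxed molecules of the two sides, in electronic energy at B3LYP/def2-SVP//B3LYP-D3(BJ)/def2-SVP in the gas phase. The next entry is a reaction energy of -87.1 kcal/mol between the separate, relaxed molecules of the two sides, in electronic energy at ωB97X-D/def2-SVP//B3LYP-D3(BJ)/def2-SVP in the gas phase. Beside it I put a reaction energy of -83.9 kcal/mol between the separate, relaxed molecules of the two sides, in electronic energy at ωB97X-D/def2-TZVP//B3LYP-D3(BJ)/def2-SVP in the gas phase. Then I note a reaction energy of -79.0 kcal/mol between the separate, relaxed molecules of the two sides, in electronic energy at M06-2X/def2-TZVP//B3LYP-D3(BJ)/def2-SVP in the gas phase. I close with a reaction energy of -86.8 kcal/mol between the separate, relaxed molecules of the two sides, in electronic energy at ωB97M-V/def2-TZVP//B3LYP-D3(BJ)/def2-SVP in the gas phase.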